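The diene `COC/[CH:1]=[CH:2]/[CH:4]=[CH2:6]` carries a methoxymethyl group on its terminus C1, while its other terminus, C6, is a bare methylene end. The inner carbons C2 and C4 each hold one hydrogen. The aldehyde `FC(F)[CH:7]=[O:9]` carries a difluoromethyl group on its carbonyl carbon C7, and the carbonyl oxygen O9 bears no substituent.

Two orientations are open to these partners. In the meta orientation, drawn as `COC/[CH:1]=[CH:2]/[CH:4]=[CH2:6].FC(F)[CH:7]=[O:9]>>COC[C@H:1]1[CH:2]=[CH:4][CH2:6][C@@H:7](C(F)F)[O:9]1`, C6-C7 and C1-O9 form. In the ortho orientation, drawn as `COC/[CH:1]=[CH:2]/[CH:4]=[CH2:6].FC(F)[CH:7]=[O:9]>>COC[C@@H:1]1[CH:2]=[CH:4][CH2:6][O:9][C@@H:7]1C(F)F`, C1-C7 and C6-O9 form. In both, the reacting atoms make a ring of six atoms at the transition state. C2-C4 rises to a double bond, and C1-C2, C4-C6 and C7-O9 drop to single bonds. Each orientation comes as an endo and an exo path, which gives four products: `COC[C@H]1C=CC[C@@H](C(F)F)O1` from the endo meta path, `COC[C@@H]1C=CCO[C@@H]1C(F)F` from the endo ortho path, `COC[C@H]1C=CCO[C@@H]1C(F)F` from the exo ortho path and `COC[C@H]1C=CC[C@H](C(F)F)O1` from the exo meta path. Each product is a six-membered ring with one oxygen in it. In the meta products the ring oxygen links the two substituted carbons, and in the ortho products these carbons are bonded to each other.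

From the structures alone, the regiochemistry would be settled before anything else. The forecaster reasoned that the alkyl-type substituent on C1 would push the largest orbital coefficient of the diene to C6. It reasoned that the aldehyde would have its largest empty-orbital coefficient on C7. The forecaster argued that the meta paths would pair these best-matched atoms. The forecaster reasoned that the ortho paths would bring the two substituted carbons against each other with mismatched coefficients. The forecaster judged that both ortho barriers should lie well above both meta barriers. The forecaster expected that endo and exo would differ little on the meta side, with endo slightly below exo. The forecaster reasoned that the endo ortho geometry would force the two substituents next to each other on one face of the forming ring, and that the exo ortho geometry would place them on opposite faces. The forecaster expected that the exo ortho barrier would lie below the endo ortho barrier.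

Here the level is ωB97M-V/def2-TZVP//B3LYP-D3(BJ)/def2-SVP in the gas phase, energies are told in electronic energy and a barrier is measured from the separated molecules, save where something else is named. The blind forecast that the barriers would rise in the order the endo meta path, the exo meta path, the exo ortho path and the endo ortho path does not hold: in rising order of the barrier in electronic energy above the separated molecules at ωB97M-V/def2-TZVP//B3LYP-D3(BJ)/def2-SVP in the gas phase: the endo meta path, 15.0 kcal/mol, and the exo meta path, 15.4 kcal/mol, about the same; the endo ortho path, 19.5 kcal/mol; the exo ortho path, 20.7 kcal/mol.

Within the meta pair, the barrier in electronic energy above the separated molecules at ωB97M-V/def2-TZVP//B3LYP-D3(BJ)/def2-SVP in the gas phase of the endo meta path and that of the exo meta path lie 0.4 kcal/mol apart, which counts as about the same. The endo meta path and the exo meta path lie too close to name a winner. Across the fork, the barrier in electronic energy above the separated molecules at ωB97M-V/def2-TZVP//B3LYP-D3(BJ)/def2-SVP in the gas phase of the endo ortho path lies 4.5 kcal/mol above that of the endo meta path. In the same comparison, the barrier in electronic energy above the separated molecules at ωB97M-V/def2-TZVP//B3LYP-D3(BJ)/def2-SVP in the gas phase of the exo ortho path lies 5.7 kcal/mol above that of the endo meta path. The meta paths also come with an 8.4 kcal/mol barrier in electronic energy above the separated molecules at B3LYP-D3(BJ)/def2-SVP in the gas phase on the endo meta path and an 8.0 kcal/mol barrier in electronic energy above the separated molecules at B3LYP-D3(BJ)/def2-SVP in the gas phase on the exo meta path. The ortho paths come with a 13.0 kcal/mol barrier in electronic energy above the separated molecules at B3LYP-D3(BJ)/def2-SVP in the gas phase on the endo ortho path and a 12.4 kcal/mol barrier in electronic energy above the separated molecules at B3LYP-D3(BJ)/def2-SVP in the gas phase on the exo ortho path.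

Now the products. In rising order of the reaction energy in electronic energy between the separate, relaxed molecules of the two sides at ωB97M-V/def2-TZVP//B3LYP-D3(BJ)/def2-SVP in the gas phase: the exo meta path, -35.2 kcal/mol; the endo meta path, -34.0 kcal/mol, and the exo ortho path, -33.0 kcal/mol, about the same; the endo ortho path, -31.1 kcal/mol. Does the reaction energy go along with the barrier here? Among the four paths, in three of the four pairs that differ in both, the lower barrier in electronic energy above the separated molecules at ωB97M-V/def2-TZVP//B3LYP-D3(BJ)/def2-SVP in the gas phase goes with the lower reaction energy between the separate, relaxed molecules of the two sides, in the other one with the higher; in one further pair the barrier differs though the reaction energy does not.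

The transition states come next. Bond orders are Wiberg bond orders in the IAO basis and charges are IAO charges, at B3LYP-D3(BJ)/def2-SVP. On average the two forming bonds stand at 37% of their change in bond order at the transition state of the endo meta path, and the transition state of the endo meta path is early. On average the two forming bonds stand at 37% of their change in bond order at the transition state of the exo meta path, and the transition state of the exo meta path is early. On average the two forming bonds stand at 40% of their change in bond order at the transition state of the exo ortho path, and the transition state of the exo ortho path is early. On average the two forming bonds stand at 41% of their change in bond order at the transition state of the endo ortho path, and the transition state of the endo ortho path is central. How evenly do the two new bonds form? In rising order of the synchronicity at the transition state: the endo meta path, 0.75, and the exo meta path, 0.77, about the same; the endo ortho path, 0.89, and the exo ortho path, 0.90, about the same. On the meta side, at the transition state of the endo meta path, C1-O9 is less advanced than C6-C7, and at the transition state of the exo meta path, C1-O9 is less advanced than C6-C7.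

The carbon termini and the carbonyl carbon can be read path by path. The endo meta path shows C6 with a charge of -0.29 e at the transition state of the endo meta path, C1 with a charge of 0.00 e and C7 with a charge of 0.14 e. The exo meta path shows C6 with a charge of -0.30 e at the transition state of the exo meta path, C1 with a charge of 0.00 e and C7 with a charge of 0.13 e. The endo ortho path shows C1 with a charge of -0.13 e at the transition state of the endo ortho path, C6 with a charge of -0.13 e and C7 with a charge of 0.12 e. The exo ortho path shows C1 with a charge of -0.15 e at the transition state of the exo ortho path, C6 with a charge of -0.13 e and C7 with a charge of 0.11 e. At the oxygen, in rising order of the charge on O9 at the transition state: the endo meta path, -0.47 e, and the exo meta path, -0.47 e, about the same; the endo ortho path, -0.43 e, and the exo ortho path, -0.43 e, about the same. Does the charge on O9 at the transition state go along with the barrier here?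

Among the four paths, in every pair that differs in both, the lower barrier in electronic energy above the separated molecules at ωB97M-V/def2-TZVP//B3LYP-D3(BJ)/def2-SVP in the gas phase goes with the more negative charge on O9 at the transition state; in one further pair the barrier differs though that charge does not.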